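A: Here is the step as drawn: `CC[C:8](=O)[N:9](C)/[CH:7]=[N:6]/C1CCC1>>CC[C:8](=O)[N:6](C1CCC1)/[CH:7]=[N:9]/C`. C8 is a carbonyl carbon with an ethyl chain on it, and on the left it is bonded to N9. N9 also carries a methyl group and C7. C7 bears one hydrogen and is drawn double to N6, which carries a cyclobutyl group.

B: And on the right?

A: The carbonyl group with its ethyl chain stands on N6, beside the cyclobutyl group. The methyl group stays on N9, and C7 keeps its hydrogen and stands between the two nitrogens.

B: Which bonds change, then?

A: C8-N6 forms and C8-N9 breaks. In the drawn structures, N9-C7 rises to a double bond and C7-N6 drops to a single bond.

B: As drawn, from left to right, this step is a 1,3-shift of an acyl group between the two nitrogens of an amidine.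

A: The saddle point and the minima on both sides were optimised at B3LYP-D3(BJ)/def2-SVP, in the gas phase. Each other level is a single point on those geometries.

B: Then some questions stay open. What does each other level do to the barrier? How high is the barrier at each level? What separates reactant and product in energy?

A: Unless the sentence names something else, read every energy as electronic energy at B3LYP-D3(BJ)/def2-SVP in the gas phase and every barrier as measured from the reactant at its lowest located minimum.

B: Take the shifts one functional after another. What does the dispersion term do?

A: In the calculation, at B3LYP-D3(BJ)/def2-SVP, in electronic energy, the D3(BJ) dispersion term lowers the barrier, counted from the reactant at its lowest located minimum, by 1.5 kcal/mol.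

B: Two levels remain, each differing in both parts of its name. What about M06-2X/def2-TZVP?

A: As computed, going from B3LYP-D3(BJ)/def2-SVP to M06-2X/def2-TZVP//B3LYP-D3(BJ)/def2-SVP, in electronic energy in the gas phase, raises the barrier, counted from the reactant at its lowest located minimum, by 2.6 kcal/mol.

B: And ωB97X-D/def2-TZVP?

A: Here the calculation has it that going from B3LYP-D3(BJ)/def2-SVP to ωB97X-D/def2-TZVP//B3LYP-D3(BJ)/def2-SVP, in electronic energy in the gas phase, moves the barrier, counted from the reactant at its lowest located minimum, by 0.1 kcal/mol: the two values count as about the same.

B: Now the barriers themselves, level by level, in that order.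

A: On the geometries optimised at B3LYP-D3(BJ)/def2-SVP, the saddle point's and those of the minima on both sides, the barrier in electronic energy above the reactant at its lowest located minimum in the gas phase comes to 40.3 kcal/mol at B3LYP-D3(BJ)/def2-SVP, 41.8 kcal/mol at B3LYP/def2-SVP, 42.9 kcal/mol at M06-2X/def2-TZVP and 40.2 kcal/mol at ωB97X-D/def2-TZVP.

B: And the energy between reactant and product, in the same order of levels?

A: The calculation finds a reaction energy that comes to 2.8 kcal/mol between the reactant and the product, each at its lowest located minimum, in electronic energy at B3LYP-D3(BJ)/def2-SVP in the gas phase. Beside it stands a reaction energy that comes to 4.2 kcal/mol between the reactant and the product, each at its lowest located minimum, in electronic energy at B3LYP/def2-SVP//B3LYP-D3(BJ)/def2-SVP in the gas phase. Next comes a reaction energy that comes to 3.1 kcal/mol between the reactant and the product, each at its lowest located minimum, in electronic energy at M06-2X/def2-TZVP//B3LYP-D3(BJ)/def2-SVP in the gas phase. The step closes with a reaction energy that comes to 3.2 kcal/mol between the reactant and the product, each at its lowest located minimum, in electronic energy at ωB97X-D/def2-TZVP//B3LYP-D3(BJ)/def2-SVP in the gas phase.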